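Take the bonds that have to be made and broken, label by label, and read them from the reaction as drawn: `[CH:2]#[N+:3][NH-:8].O=C1C=CC(=O)N1C[CH:6]=[CH2:4]>>O=C1C=CC(=O)N1C[C@H:6]1[NH:8][N:3]=[CH:2][CH2:4]1`. The step drawn here, read from left to right, is a 1,3-dipolar cycloaddition of a nitrile imine to an alkene.

What has to be made? Two new bonds, C2-C4 and N8-C6. What has to be broken? As drawn, no atom parts from a neighbour it holds on the left. C2-N3 is a triple bond on the left and drops to a double bond. C4-C6 is a double bond on the left and drops to a single bond.

Now, what are the two molecules? One is a chain of three heavy atoms, C2, N3 and N8. C2 carries one hydrogen, N3 carries a formal positive charge and no hydrogen, and N8 carries one hydrogen and a formal negative charge. The two ends of that chain, C2 and N8, are the atoms that take up the new bonds.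

The other molecule is an imide: a ring of five atoms in which one nitrogen stands between two carbonyl groups, with a carbon-carbon double bond opposite that nitrogen. A methylene group on the ring nitrogen leads to C6, which carries one hydrogen and is doubly bonded to C4, a methylene end. Where does this molecule react? At C4 and C6, in the side chain. The double bond of the imide ring and both carbonyl groups are drawn alike on both sides.

A new ring closes through C6, N8, N3, C2 and C4, and the formal charges are gone. C2 and N8 each keep their hydrogen, C4 is a ring methylene, and C6 is a stereocentre bearing one hydrogen and the methylene link to the imide.

Counted from the complex of the two partners: electronic energies, gas phase, geometries from B3LYP-D3(BJ)/def2-SVP throughout. The two molecules first bind to a complex that lies 5.7 kcal/mol below them at B3LYP/def2-SVP; from the separated molecules the saddle point stands at 6.8 kcal/mol: the barriers here count from the complex, where the climb starts. One caution: in a basis of this size each partner borrows the other's basis functions once the two are close, which lowers the complex and the transition state by a few kcal/mol against the separated molecules (basis-set superposition). 12.5 kcal/mol at B3LYP/def2-SVP, 9.5 kcal/mol at B3LYP-D3(BJ)/def2-SVP: this step's barrier moves by -3.0 kcal/mol between the two. Among the 285 steps of its class computed alike the median move is -2.2 kcal/mol; between -3.2 kcal/mol and -1.2 kcal/mol lie eight of ten: this step lies inside that span. For a next step of this class computed alike: add the class's median to the barrier at B3LYP/def2-SVP and allow for 1.0 kcal/mol: in eight of ten or more of these steps the sum lay that near the barrier at B3LYP-D3(BJ)/def2-SVP. For this step too the sum came within the allowance: 10.3 kcal/mol, 0.8 kcal/mol from its barrier at B3LYP-D3(BJ)/def2-SVP; taken as it is, the barrier at B3LYP/def2-SVP misses that at B3LYP-D3(BJ)/def2-SVP by 3.0 kcal/mol; this step is itself among the 285 steps counted.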